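Which bonds have to be made and which broken between the named atoms of `C[CH:1]([CH3:9])[C@@H:3](C)[OH:6]>>C[CH:1]=[CH2:9].C[CH:3]=[O:6].[H][H]`?

The steps of one class all share one pattern of changing bonds between the same elements; in this step a hydrogen-hydrogen bond forms, a carbon-carbon bond breaks, a carbon-hydrogen bond breaks, a hydrogen-oxygen bond breaks, a carbon-carbon single bond becomes a double bond and a carbon-oxygen single bond becomes a double bond; the members are steps that start from one molecule, taken from two public data sets and computed anew. In the steps of one class the same bonds change and the same ones share an atom; the members have at most 8 non-hydrogen atoms.

What is the starting molecule? The reactant `CC(C)[C@@H](C)O` is a secondary alcohol with five carbon atoms and one oxygen atom.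

What sits at each reacting atom? C3 carries the hydroxyl oxygen O6, one hydrogen and an unlabelled methyl group, and it is the one stereocentre as drawn. C1, bonded to C3, carries one hydrogen, an unlabelled methyl group and the methyl carbon C9. O6 bears H6, and C9 bears H9 and two further hydrogens.

Which bonds are lost, and which is new? C1-C3 breaks, and the carbon skeleton divides into two fragments. C9-H9 breaks at the methyl carbon, and O6-H6 breaks at the hydroxyl group. H9-H6 forms between the two hydrogens that stand on C9 and O6 in the reactant.

What do the fragments become? C1-C9 rises to a double bond in propene, `[CH2:9]=[CH:1]C`. C3-O6 rises to a double bond in acetaldehyde, `C[CH:3]=[O:6]`, where C3 bears one hydrogen and a methyl group. H9 and H6 make up dihydrogen, `[H][H]`.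

What shape do the reacting atoms take at the saddle point? H9, C9, C1, C3, O6 and H6 form a ring of six atoms there.

One level throughout, B3LYP-D3(BJ)/def2-SVP, geometries and harmonic frequencies included; 298.15 K, an ideal gas at 1 atm; in this class one molecule passes through the saddle point; each barrier is taken from the minimum at the reactant end of the path. A free energy of activation holds more than the electronic barrier: the changes in zero-point energy and thermal enthalpy, and the entropy change times minus the temperature. This step's barrier goes from 81.0 kcal/mol in electronic energy to 73.6 kcal/mol in free energy: by -7.4 kcal/mol. A lone molecule gives up neither its translation nor much of its rotation on the way up, so the entropy term stays small: -0.5 kcal/mol. In the 41 steps counted for this class the median correction is -7.5 kcal/mol, four in five from -8.7 kcal/mol to -5.5 kcal/mol; this step's correction lies inside that range. An estimate for a further step of the class: its electronic barrier with 7.5 kcal/mol taken off, give or take 2.0 kcal/mol; at least four counted steps in five bear that out. 81.0 kcal/mol less 7.5 kcal/mol leaves 73.5 kcal/mol; computed: 73.6 kcal/mol; the gap, 0.1 kcal/mol, lies inside the margin. This step's electronic barrier is better taken from ωB97M-V/def2-TZVP, which on the same geometries gives 90.6 kcal/mol.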